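The ring in which the bonds change is the ring of six reacting atoms at the transition state of this step, exo in shape: `CC(=O)c1ccc([C@H:6]2[CH:3]=[CH:8][CH2:4][O:1][S@@:2]2=O)cc1>>CC(=O)c1ccc(/[CH:6]=[CH:3]/[CH:8]=[CH2:4])cc1.O=[S:2]=[O:1]`. Taken atom by atom, the reactant `CC(=O)c1ccc([C@H:6]2[CH:3]=[CH:8][CH2:4][O:1][S@@:2]2=O)cc1` starts at C6, which carries a hydrogen and the aryl group and is bonded to S2 and to C3. C3 and C8 share the one carbon-carbon double bond of the heterocycle. C8 is bonded to the methylene carbon C4, C4 to O1 and O1 to S2, and S2 is bonded back to C6. S2 also bears another oxygen, doubly bonded and unlabelled. The aryl group is a benzene ring with an acetyl group para to C6, and it keeps all its bonds as drawn. C6 and S2 are stereocentres in the reactant as drawn, and neither is one in the products.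

The products show which bonds have to go. Sulfur dioxide, `O=[S:2]=[O:1]`, holds S2, O1 and the unlabelled oxygen, so C6-S2 breaks and C4-O1 breaks. C6 and C4 are each left with one bond to spare, and the carbon chain takes these up: C6-C3 rises to a double bond, C8-C4 rises to a double bond, and C3-C8 drops to a single bond. On the sulfur side, O1-S2 rises to a double bond, and S2 ends with two double bonds to oxygen. The case therefore has two bonds that break and four that change order, and no bond forms between atoms that were apart in the reactant. What remains of the carbon skeleton is the diene `[CH2:4]=[CH:8]/[CH:3]=[CH:6]/c1ccc(C(C)=O)cc1`, with the aryl group at C6, a methylene end at C4, and a trans arrangement drawn about C6-C3.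

Each number in a solvent rests on single points at the gas-phase geometries, in electronic energy at B3LYP-D3(BJ)/def2-SVP, and is set against the gas phase; the barrier is counted from the minimum at the reactant end of the path; up to 0.5 kcal/mol counts as about the same. For this step the calculation finds a barrier of 14.3 kcal/mol in the gas phase. Acetonitrile leaves the barrier unchanged to the tenth of a kcal/mol in the conductor-like model and leaves it unchanged to the tenth of a kcal/mol in SMD: both count as about the same as in the gas phase. Toluene leaves the barrier unchanged to the tenth of a kcal/mol in the conductor-like model and leaves it unchanged to the tenth of a kcal/mol in SMD: both count as about the same as in the gas phase. Between the two solvents in the conductor-like model the barrier differs by 0.0 kcal/mol, which counts as about the same. By charge is meant the IAO charge. The labelled atoms are the carbons C6, C3, C8 and C4, the oxygen O1 and the sulfur S2 of the reactant as drawn; at them C6-S2 and C4-O1 break, C6-C3, C8-C4 and O1-S2 each rise to a double bond, and C3-C8 drops to a single bond. At the transition state the labelled atoms bear about as much charge, signs aside, as at the reactant end of the path. Of every 100 steps computed alike whose labelled atoms bear about as much charge, signs aside, at the transition state, acetonitrile in the conductor-like model lowers the barrier in 46, leaves it about the same in 36 and raises it in 18: this step is one of the 36 with about the same barrier; in SMD acetonitrile leaves this step's barrier about the same.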